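The forecaster's first thought went to the four-membered lactone ring in this step: `CC[C@@:4]1(CC(=O)OC)[CH2:1][C:3](=O)[O:2]1>>CC[C:4](CC(=O)OC)=[O:2].O=[C:3]=[CH2:1]`.

As drawn, from left to right, this step is a [2+2] cycloreversion of a beta-lactone to a ketene and a carbonyl compound.

What can be read off the drawing? C4 bears the ethyl group, the side chain with the ester group and the ring oxygen O2. C1 is a ring methylene between C4 and the carbonyl carbon C3. C1-C4 and O2-C3 break, C4-O2 rises to a double bond and C1-C3 rises to a double bond.

How should the two ring bonds share the work? The forecaster reasoned that positive character would build at C4 as C1-C4 stretches, and that oxygen lone-pair donation would stabilize it. It reasoned that negative character at C1 would spread onto the carbonyl at C3 in an enolate-like arrangement. Both halves of this polarization should be stabilizing. The forecaster concluded that C1-C4 should be the bond broken further at the transition state, and that O2-C3 should be only moderately stretched. The forecaster pictured one length for each of the two.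

What should the climb cost? The forecaster judged the ketene a high-energy product. It reasoned that the new double bond at C4 would repay that cost only in part. The alkyl groups on C4 should bring the barrier down through the polarization. The forecaster concluded with one figure from these opposing pulls.

Where should the transition state stand on the path? The forecaster judged the reaction strongly uphill and the geometry polarized, not product-like. The forecaster pictured the transition state as central between reactant and products.

What stands at the top of the path? The calculation locates a transition state with a single imaginary frequency of 480i cm-1, and along the path the bonds change in one stage.

How high is that point? Barriers are counted from the minimum at the reactant end of the path; unless something else is named they are given in enthalpy, in the gas phase, at ωB97M-V/def2-TZVP//B3LYP-D3(BJ)/def2-SVP. From one end of the path to the other the step carries a 21.0 kcal/mol reaction energy in enthalpy between the minima at the two ends of the path at ωB97M-V/def2-TZVP//B3LYP-D3(BJ)/def2-SVP in the gas phase. The calculation gives a barrier of 52.2 kcal/mol in enthalpy above the minimum at the reactant end of the path at ωB97M-V/def2-TZVP//B3LYP-D3(BJ)/def2-SVP in the gas phase. The blind forecast of 48.0 kcal/mol for the barrier in enthalpy above the minimum at the reactant end of the path at ωB97M-V/def2-TZVP//B3LYP-D3(BJ)/def2-SVP in the gas phase lies 4.2 kcal/mol under the calculated value.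

How long are the breaking bonds at the top? The ring of `CC[C@@:4]1(CC(=O)OC)[CH2:1][C:3](=O)[O:2]1` has C1-C4 measuring 1.55 Å at the reactant end of the path, and the computed path then brings C1-C4 measuring 2.33 Å at the transition state. The forecast of 2.20 Å for C1-C4 is 0.13 Å shorter than the calculated value and counts as a hit. The other ring bond goes from O2-C3 measuring 1.37 Å at the reactant end of the path to O2-C3 measuring 1.67 Å at the transition state. The forecast of 1.80 Å for O2-C3 is 0.13 Å longer than the calculated value and counts as a hit.

How far have the bonds come at that point? Charges are IAO charges and bond orders are Wiberg bond orders in the IAO basis, at B3LYP-D3(BJ)/def2-SVP. The two breaking bonds stand at a bond order of 0.32 for C1-C4 at the transition state and a bond order of 0.55 for O2-C3. The two remaining bonds of the change stand at a bond order of 1.36 for C1-C3 and a bond order of 1.34 for C4-O2. C1-C4 has covered 68% of the way to its product bond order, and O2-C3 has covered 48% of the way to its product bond order. The two breaking bonds have made 58% of their change in bond order on average. As for the position of the saddle point on the path, the blind forecast that the transition state would be central holds: the saddle point is central.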